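Question: for the ring closure between `CCC(C)=[N+]=[N-]` and `C#Cc1cccs1`, what number is meant by the barrier?

Answer. Start with the drawn structures. In `CC[C:5](C)=[N+:2]=[N-:9]` the carbon C5 carries an ethyl group and a methyl group and is doubly bonded to N2, which bears the formal positive charge; the terminal N9 bears the negative one. In `c1csc([C:3]#[CH:4])c1` the triple bond joins C3, which holds the thiophene ring, to C4, which holds only a hydrogen. The product `CC[C@:5]1(C)[N:2]=[N:9][C:3](c2cccs2)=[CH:4]1` shows what has to happen. C5-C4 forms and N9-C3 forms, and these two new bonds close a five-membered ring. C5-N2 drops to a single bond, and C4-C3 drops to a double bond. At the saddle point the reacting atoms form a ring of five atoms.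

How high is that saddle point, and how does the answer depend on the kind of energy and on the level of theory? A convention comes before any value: what follows is electronic energy at ωB97M-V/def2-TZVP on geometries from B3LYP-D3(BJ)/def2-SVP in the gas phase wherever nothing else is named, with each barrier counted from the separated molecules. On that footing the calculation gives a barrier of 10.4 kcal/mol in electronic energy above the separated molecules at ωB97M-V/def2-TZVP//B3LYP-D3(BJ)/def2-SVP in the gas phase.

Now the kind of energy is varied. With the vibrational ground level included, the same saddle point has a barrier of 11.3 kcal/mol in electronic energy with zero-point energy above the separated molecules at ωB97M-V/def2-TZVP//B3LYP-D3(BJ)/def2-SVP in the gas phase. The thermal correction leads to a barrier of 10.8 kcal/mol in enthalpy above the separated molecules at ωB97M-V/def2-TZVP//B3LYP-D3(BJ)/def2-SVP in the gas phase. The free energy of activation is the difference in Gibbs energy between the saddle point and the chosen starting point, at a stated temperature and standard state. For this step the computed value is a barrier of 24.1 kcal/mol in free energy (harmonic, 1 atm) above the separated molecules at ωB97M-V/def2-TZVP//B3LYP-D3(BJ)/def2-SVP in the gas phase. As for the size of that change, going from electronic energy to free energy (harmonic, 1 atm) at B3LYP-D3(BJ)/def2-SVP in the gas phase raises the barrier, counted from the separated molecules, by 13.7 kcal/mol. Treating the soft vibrations differently yields a barrier of 24.9 kcal/mol in free energy (low modes after Grimme, 1 atm) above the separated molecules at ωB97M-V/def2-TZVP//B3LYP-D3(BJ)/def2-SVP in the gas phase.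

What do other levels make of the same geometries? Side by side, keeping the structures of the saddle point and of the minima on both sides as B3LYP-D3(BJ)/def2-SVP gave them, the barrier in electronic energy above the separated molecules in the gas phase is 6.9 kcal/mol at B3LYP-D3(BJ)/def2-SVP, 13.8 kcal/mol at B3LYP/6-31G(d), 6.1 kcal/mol at B3LYP-D3(BJ)/6-31G(d), 10.0 kcal/mol at ωB97X-D/def2-SVP and 10.4 kcal/mol at ωB97M-V/def2-TZVP. For one of them, set against B3LYP-D3(BJ)/def2-SVP, B3LYP/6-31G(d)//B3LYP-D3(BJ)/def2-SVP raises the barrier, counted from the separated molecules, by 6.9 kcal/mol, both in electronic energy in the gas phase. For another, set against B3LYP-D3(BJ)/def2-SVP, ωB97X-D/def2-SVP//B3LYP-D3(BJ)/def2-SVP raises the barrier, counted from the separated molecules, by 3.1 kcal/mol, both in electronic energy in the gas phase. For the remaining one, set against B3LYP-D3(BJ)/def2-SVP, B3LYP-D3(BJ)/6-31G(d)//B3LYP-D3(BJ)/def2-SVP moves the barrier, counted from the separated molecules, by 0.9 kcal/mol, which counts as about the same, both in electronic energy in the gas phase.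

What remains is the standard state, and with it changed the step has a barrier of 23.0 kcal/mol in free energy (low modes after Grimme, 1 M) above the separated molecules at ωB97M-V/def2-TZVP//B3LYP-D3(BJ)/def2-SVP in the gas phase.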